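Question: how far does the computed barrier for the loss of ethene from `C=[CH:8][CH2:5][NH:2]C(N)=O` move when the energy on fixed structures is taken at other levels of theory?

At the saddle point the reacting atoms C5, H5 and C8 form a ring of three atoms. Every bond made or broken in this step lies in that ring. With labels the reaction is `C=[CH:8][CH2:5][NH:2]C(N)=O>>[H]/[C-:5]=[NH+:2]\C(N)=O.C=[CH2:8]`. In the reactant `C=[CH:8][CH2:5][NH:2]C(N)=O` the carbon C5 stands between the vinyl carbon C8 and the urea nitrogen N2, and it carries H5. Two bonds break: C5-C8 breaks, and C5-H5 breaks. One bond forms, namely C8-H5. The hydrogen thus passes from C5 to its neighbour C8 while that neighbour leaves, and the vinyl group departs as ethene, `C=C`. What remains is `[H]/[C-:5]=[NH+:2]\C(N)=O`, drawn with a formal negative charge on C5 and a formal positive charge on N2. C5-N2, drawn single in the reactant, rises to a double bond in this product.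

The saddle point and the minima on both sides of it were optimised at B3LYP-D3(BJ)/def2-SVP in the gas phase. The other three levels are single points on those structures. What is open, then? Which way does each of these levels move the barrier, and by how much? How high is the barrier at each of them? What does the step cost between its two ends?

An energy needs its convention before it can be read: barriers are counted from the minimum at the reactant end of the path; unless something else is named they are given in electronic energy, in the gas phase, at B3LYP-D3(BJ)/def2-SVP.

The shifts come before the barriers, and the levels are taken by their names, beginning with the one that keeps the basis set of the geometry. Set against B3LYP-D3(BJ)/def2-SVP, B3LYP/def2-SVP//B3LYP-D3(BJ)/def2-SVP moves the barrier, counted from the minimum at the reactant end of the path, by 0.4 kcal/mol, which counts as about the same, both in electronic energy in the gas phase. Next comes the change to a different name and basis set: set against B3LYP-D3(BJ)/def2-SVP, M06-2X/def2-TZVP//B3LYP-D3(BJ)/def2-SVP raises the barrier, counted from the minimum at the reactant end of the path, by 4.0 kcal/mol, both in electronic energy in the gas phase. For the third level, set against B3LYP-D3(BJ)/def2-SVP, ωB97M-V/def2-TZVP//B3LYP-D3(BJ)/def2-SVP raises the barrier, counted from the minimum at the reactant end of the path, by 3.2 kcal/mol, both in electronic energy in the gas phase.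

Now the barriers themselves, in the same order: keeping the structures of the saddle point and of the minima on both sides as B3LYP-D3(BJ)/def2-SVP gave them, the barrier in electronic energy above the minimum at the reactant end of the path in the gas phase is 83.2 kcal/mol at B3LYP-D3(BJ)/def2-SVP, 82.8 kcal/mol at B3LYP/def2-SVP, 87.3 kcal/mol at M06-2X/def2-TZVP and 86.4 kcal/mol at ωB97M-V/def2-TZVP.

The reaction energies stand apart from the barriers. The geometry's own level yields a reaction energy of 62.8 kcal/mol in electronic energy between the minima at the two ends of the path at B3LYP-D3(BJ)/def2-SVP in the gas phase. The single point that follows has a reaction energy of 61.4 kcal/mol in electronic energy between the minima at the two ends of the path at B3LYP/def2-SVP//B3LYP-D3(BJ)/def2-SVP in the gas phase. After it the calculation finds a reaction energy of 63.1 kcal/mol in electronic energy between the minima at the two ends of the path at M06-2X/def2-TZVP//B3LYP-D3(BJ)/def2-SVP in the gas phase. The series closes with a reaction energy of 61.5 kcal/mol in electronic energy between the minima at the two ends of the path at ωB97M-V/def2-TZVP//B3LYP-D3(BJ)/def2-SVP in the gas phase.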